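`[H]/N=[C:1](\C)[CH2:5][NH:7][NH2:2]`

Start with the ring of four reacting atoms at the saddle point of this reaction, C1, C5, N7 and N2: `[H]/N=[C:1](\C)[CH2:5][NH:7][NH2:2]>>[NH:7]=[CH2:5].[H]/N=[C:1](\C)[NH2:2]`. In this step, as in every member of its class, a carbon-nitrogen bond forms, a carbon-carbon bond breaks, a nitrogen-nitrogen bond breaks and a carbon-nitrogen single bond becomes a double bond; the members are steps that start from one molecule, all from a public data set and recomputed here. Membership goes by the changing bonds and by which of them share an atom, not by what else the molecule bears; the largest member has 9 non-hydrogen atoms. What do you have at the start? You have one open-chain molecule, in which a methylene carbon, C5, joins a hydrazine unit to an imine carbon, C1. What sits on each reacting atom? C1 carries a methyl group and a double bond to an imine nitrogen, which has its own hydrogen. C5 carries two hydrogens, N7 carries one, and N2, at the end of the chain, carries two. Which bonds change between these labelled atoms? C1-N2 forms, joining the end of the chain to the imine carbon. C5-C1 breaks, N7-N2 breaks, and C5-N7 rises to a double bond. What do you have at the end? You have two molecules. One is methanimine, with the new double bond between C5 and N7. The other is acetamidine, in which C1 now bears N2 as an amino group.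

Both barriers count from the minimum at the reactant end of the path, at B3LYP-D3(BJ)/def2-SVP in the gas phase, with geometries and harmonic frequencies of that level; in this class one molecule passes through the saddle point. At absolute zero the vibrations still hold energy, the zero-point energy; its change up to the saddle point corrects the electronic barrier. In electronic energy the barrier is 70.3 kcal/mol, with zero-point energy 67.7 kcal/mol: this step's correction comes to -2.6 kcal/mol. 55 steps counted for the class: a median correction of -3.0 kcal/mol, four in five between -3.9 kcal/mol and -1.9 kcal/mol; this step's correction lies inside that range. An estimate for a further step of the class: its electronic barrier with 3.0 kcal/mol taken off, give or take 1.1 kcal/mol; at least four counted steps in five bear that out. Here: 67.3 kcal/mol with the median correction, 67.7 kcal/mol by the calculation: 0.4 kcal/mol apart, inside the margin.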